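The structures of `C[N+:2](=[CH2:5])[N-:6]C(=O)C(F)(F)F.Fc1c(F)c(F)c([C:4]#[CH:8])c(F)c1F>>C[N:2]1[CH2:5][C:4](c2c(F)c(F)c(F)c(F)c2F)=[CH:8][N:6]1C(=O)C(F)(F)F` show which groups sit at the reacting atoms. In the first molecule, N2 carries a positive formal charge, a methyl group and a double bond to the methylene carbon C5. The neighbouring N6 carries a negative formal charge and the trifluoroacetyl group. In the second molecule, C4 bears the pentafluorophenyl ring and C8 bears one hydrogen. The step drawn here, read from left to right, is a 1,3-dipolar cycloaddition of an azomethine imine to an alkyne. Two bonds form, C5-C4 and N6-C8. C5-N2 drops to a single bond, and C4-C8 stands as a double bond in the product. The product holds a five-membered ring.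

The forecaster reasoned that the trifluoroacetyl group would drain electron density from the dipole. It reasoned that the pentafluorophenyl ring would make the alkyne electron poor as well. Two such partners should pair poorly. The forecaster mistook the methylene end for a good nucleophilic end, but in an azomethine imine the nucleophilic end is the terminal nitrogen, here N6. The terminal alkyne carbon should be an accessible electrophilic site. The bending of the linear triple bond should add to the cost. For the energy released, the forecaster reasoned that two pi bonds would be traded for two new single bonds. It expected the charge-separated dipole to become a neutral ring. It expected conjugation at the trifluoroacetyl carbonyl and at the pentafluorophenyl ring. The forecaster expected a negative reaction energy.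

How high is the climb? Energies are given in electronic energy at ωB97M-V/def2-TZVP//B3LYP-D3(BJ)/def2-SVP in the gas phase and a barrier is counted from the separated molecules, unless something else is named. The calculation gives a 10.2 kcal/mol barrier in electronic energy above the separated molecules at ωB97M-V/def2-TZVP//B3LYP-D3(BJ)/def2-SVP in the gas phase. On the height of the saddle point, the blind forecast of 16.0 kcal/mol for the barrier in electronic energy above the separated molecules at ωB97M-V/def2-TZVP//B3LYP-D3(BJ)/def2-SVP in the gas phase was 5.8 kcal/mol too high.

That figure depends on where the count begins. Another starting point yields a 16.9 kcal/mol barrier in electronic energy above the complex of the two partners at ωB97M-V/def2-TZVP//B3LYP-D3(BJ)/def2-SVP in the gas phase. Counted from the complex of the two partners the barrier in electronic energy at B3LYP-D3(BJ)/def2-SVP in the gas phase is 9.8 kcal/mol higher than counted from the separated molecules. The depth of the complex is no sharp number here: in a double-zeta basis close partners borrow each other's basis functions, and that lowers both the complex and the transition state by a few kcal/mol against the separated molecules.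

The method of calculation is the next thing to vary. On the geometries optimised at B3LYP-D3(BJ)/def2-SVP, the saddle point's and those of the minima on both sides, the barrier in electronic energy above the separated molecules in the gas phase comes to 5.5 kcal/mol at B3LYP-D3(BJ)/def2-SVP, 10.1 kcal/mol at B3LYP-D3(BJ)/def2-TZVP, 7.1 kcal/mol at M06-2X/6-31G(d), 12.6 kcal/mol at ωB97X-D/def2-TZVP and 10.2 kcal/mol at ωB97M-V/def2-TZVP. Taking the hybrid functional with the larger basis, in electronic energy in the gas phase, the change from B3LYP-D3(BJ)/def2-SVP to B3LYP-D3(BJ)/def2-TZVP//B3LYP-D3(BJ)/def2-SVP raises the barrier, counted from the separated molecules, by 4.6 kcal/mol. For the Minnesota functional, in electronic energy in the gas phase, the change from B3LYP-D3(BJ)/def2-SVP to M06-2X/6-31G(d)//B3LYP-D3(BJ)/def2-SVP raises the barrier, counted from the separated molecules, by 1.6 kcal/mol. The range-separated functional with dispersion gives a third comparison: in electronic energy in the gas phase, the change from B3LYP-D3(BJ)/def2-SVP to ωB97X-D/def2-TZVP//B3LYP-D3(BJ)/def2-SVP raises the barrier, counted from the separated molecules, by 7.1 kcal/mol.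

A last variation is the surrounding medium. One solvent comes first: at B3LYP-D3(BJ)/def2-SVP, in electronic energy, a conductor-like polarizable continuum model of acetonitrile in place of the gas phase raises the barrier, counted from the separated molecules, by 4.2 kcal/mol, and at B3LYP-D3(BJ)/def2-SVP, in electronic energy, the SMD (solvation model based on density) continuum model of acetonitrile in place of the gas phase raises the barrier, counted from the separated molecules, by 3.3 kcal/mol. The second solvent comes next: at B3LYP-D3(BJ)/def2-SVP, in electronic energy, a conductor-like polarizable continuum model of toluene in place of the gas phase raises the barrier, counted from the separated molecules, by 2.3 kcal/mol, and at B3LYP-D3(BJ)/def2-SVP, in electronic energy, the SMD (solvation model based on density) continuum model of toluene in place of the gas phase raises the barrier, counted from the separated molecules, by 1.5 kcal/mol.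

The step leads to the ring. The path ends with a reaction energy that comes to -53.0 kcal/mol in electronic energy between the minima at the two ends of the path at ωB97M-V/def2-TZVP//B3LYP-D3(BJ)/def2-SVP in the gas phase. The geometry's own level gives a reaction energy that comes to -53.8 kcal/mol in electronic energy between the minima at the two ends of the path at B3LYP-D3(BJ)/def2-SVP in the gas phase. A further count gives a reaction energy that comes to -59.8 kcal/mol in electronic energy between the separate, relaxed molecules of the two sides at ωB97M-V/def2-TZVP//B3LYP-D3(BJ)/def2-SVP in the gas phase. The blind forecast of -46.0 kcal/mol for the reaction energy in electronic energy between the separate, relaxed molecules of the two sides at ωB97M-V/def2-TZVP//B3LYP-D3(BJ)/def2-SVP in the gas phase was 13.8 kcal/mol too high.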